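`CC(=O)O[C:6]([CH:7]=[CH2:4])=[CH2:1].C[C:3](C)=[CH:5][N+](=O)[O-]`

Look at the ring of six reacting atoms at the saddle point: C1, C6, C7, C4, C3 and C5. Where do those atoms come from? Here is the step as drawn: `CC(=O)O[C:6]([CH:7]=[CH2:4])=[CH2:1].C[C:3](C)=[CH:5][N+](=O)[O-]>>CC(=O)O[C:6]1=[CH:7][CH2:4][C:3](C)(C)[C@@H:5]([N+](=O)[O-])[CH2:1]1`.

On the left you have two molecules. In `[CH2:4]=[CH:7][C:6](=[CH2:1])OC(C)=O`, the carbons C1, C6, C7 and C4 form an open chain with a methylene end at C1 and another at C4, and C6 carries the ester oxygen. In `C[C:3](C)=[CH:5][N+](=O)[O-]`, C3 carries two methyl groups and C5 carries the nitro group. What has to change? Two bonds form: C4-C3 forms, and C1-C5 forms. C4-C7 drops to a single bond, C6-C1 drops to a single bond, and C3-C5 drops to a single bond, while C7-C6 rises to a double bond. On the right you find a ring of six carbons, with the ester oxygen on C6 and the nitro group on C5. The step drawn here, read from left to right, is a Diels-Alder reaction. The transition state is exo.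

The saddle point and the minima on both sides were optimised at B3LYP-D3(BJ)/def2-SVP, and every other level you meet here is a single point on those geometries. That leaves two open questions for you. How high is the barrier? And how far does the number differ from level to level?

Unless something else is named, an energy here is an electronic energy at B3LYP-D3(BJ)/def2-SVP in the gas phase and a barrier is counted from the separated molecules.

Take the shifts before the barriers, beginning with the first single-point level. Here, set against B3LYP-D3(BJ)/def2-SVP, M06-2X/6-31G(d)//B3LYP-D3(BJ)/def2-SVP raises the barrier, counted from the separated molecules, by 1.9 kcal/mol; both barriers are in electronic energy in the gas phase. Now swap the basis set of that level. What do you get? Here, set against B3LYP-D3(BJ)/def2-SVP, M06-2X/def2-TZVP//B3LYP-D3(BJ)/def2-SVP raises the barrier, counted from the separated molecules, by 6.0 kcal/mol; both barriers are in electronic energy in the gas phase. And the remaining level? Here, set against B3LYP-D3(BJ)/def2-SVP, ωB97X-D/def2-SVP//B3LYP-D3(BJ)/def2-SVP raises the barrier, counted from the separated molecules, by 4.2 kcal/mol; both barriers are in electronic energy in the gas phase.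

Now to the barriers themselves, in the same order of levels: on the geometries optimised at B3LYP-D3(BJ)/def2-SVP, the saddle point's and those of the minima on both sides, the barrier in electronic energy above the separated molecules in the gas phase comes to 12.1 kcal/mol at B3LYP-D3(BJ)/def2-SVP, 14.0 kcal/mol at M06-2X/6-31G(d), 18.1 kcal/mol at M06-2X/def2-TZVP and 16.3 kcal/mol at ωB97X-D/def2-SVP.

What about the two ends of the path? Set the drawn product against the two starting molecules, and the calculation has a reaction energy that comes to -47.6 kcal/mol between the separate, relaxed molecules of the two sides, in electronic energy at B3LYP-D3(BJ)/def2-SVP in the gas phase. Next in the same order stands a reaction energy that comes to -54.6 kcal/mol between the separate, relaxed molecules of the two sides, in electronic energy at M06-2X/6-31G(d)//B3LYP-D3(BJ)/def2-SVP in the gas phase. Then comes a reaction energy that comes to -47.9 kcal/mol between the separate, relaxed molecules of the two sides, in electronic energy at M06-2X/def2-TZVP//B3LYP-D3(BJ)/def2-SVP in the gas phase. The row closes with a reaction energy that comes to -56.1 kcal/mol between the separate, relaxed molecules of the two sides, in electronic energy at ωB97X-D/def2-SVP//B3LYP-D3(BJ)/def2-SVP in the gas phase.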